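`CO[C:9]1=[C:1](C)[CH2:7][S:6](=O)(=O)[CH2:2]1>>CO[C:9]([C:1](C)=[CH2:7])=[CH2:2].O=[S:6]=O`

`CC(=O)N(C)[C:9]1=[C:1](C)[CH2:7][S:6](=O)(=O)[CH2:2]1>>CC(=O)N(C)[C:9]([C:1](C)=[CH2:7])=[CH2:2].O=[S:6]=O`

One class holds both reactions shown: taken from left to right as drawn, either one is a cheletropic loss of sulfur dioxide from a 3-sulfolene to a diene.

A single group separates the two: the methoxy member carries a methoxy group on C9, bound through its oxygen, and the acetyl(methyl)amino member carries an acetyl(methyl)amino group on C9, bound through its nitrogen. In both members the left-hand side is one molecule, a five-membered ring closed by S6, C7, C1, C9 and C2, with two oxygens on S6. The right-hand side is two molecules: sulfur dioxide and an open-chain diene with the carbon sequence C7, C1, C9, C2. C7-S6 and C2-S6 are lost, and the ring with them. C7-C1 and C9-C2 are single on the left-hand side and double on the right-hand side. C1-C9 is double on the left-hand side and single on the right-hand side. On both sides the changed group stands on C9 itself, the atom shared by C9-C2 and C1-C9. On the left-hand side, C9 is also next to C2, one of the two carbons bonded to S6, and the group is thus attached next to a carbon that loses its sulfur. On the right-hand side, the group stands on an inner carbon of the diene.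

Only the level changes; the reaction energies stay electronic and in the gas phase; at neither level is a structure relaxed again: reactants and products stand as optimised at B3LYP-D3(BJ)/def2-SVP; reaction energies are ranked with their signs, the more negative being the lower, and not ranked at 1.0 kcal/mol or less apart; right-hand side less left-hand side, taken between the separate, relaxed molecules of the two sides: that is either member's reaction energy.

The methoxy member has a reaction energy of -1.5 kcal/mol at B3LYP/def2-SVP, the acetyl(methyl)amino member one of 3.0 kcal/mol, so that the methoxy member lies 4.5 kcal/mol lower.

The reaction energies at B3LYP-D3(BJ)/def2-SVP are 5.0 kcal/mol (the methoxy member) and 10.2 kcal/mol (the acetyl(methyl)amino member); the methoxy member's reaction energy is the lower of the two, by 5.2 kcal/mol.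

The difference, the acetyl(methyl)amino member's reaction energy less the methoxy member's, is what a formal exchange would cost or give: the acetyl(methyl)amino member's reaction forwards together with the methoxy member's backwards.

The shifts from B3LYP/def2-SVP to B3LYP-D3(BJ)/def2-SVP are +6.5 kcal/mol (the methoxy member) and +7.2 kcal/mol (the acetyl(methyl)amino member); that takes the difference from +4.5 kcal/mol to +5.2 kcal/mol: a change of 0.7 kcal/mol.

In this class, where 397 pairs of 293 reactions are counted, 0.3 kcal/mol is the median size of a difference's change, 7.8 kcal/mol that of a reaction energy's shift; in eight pairs out of ten the change is 0.9 kcal/mol or less; 300 pairs can be ranked at B3LYP/def2-SVP, and at B3LYP-D3(BJ)/def2-SVP the ranking is unchanged in 284, reversed in none and lost, as too close, in 16; this pair was itself counted.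

If a further pair from the class is to be judged, take the difference at B3LYP-D3(BJ)/def2-SVP to be its value at B3LYP/def2-SVP: within 0.9 kcal/mol of that value eight times out of ten; in 284 of the 300 ranked pairs the lower member stays the same; one reaction energy alone shifts by 7.8 kcal/mol in the median, at least double the 0.3 kcal/mol of a difference; the accuracy of either level is not what these counts test.

Carried over unchanged, this pair's difference would be off by 0.7 kcal/mol, within the 0.9 kcal/mol allowed; the methoxy member stays the lower member, at B3LYP/def2-SVP and at B3LYP-D3(BJ)/def2-SVP.

How often such an estimate holds was counted on some computed cases of the class; for further cases it may hold less often.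

Oxidised sulfur needs a larger basis than def2-SVP. The reaction energies are better taken from ωB97M-V/def2-TZVP, which on the same geometries gives +14.5 kcal/mol for the methoxy member and +18.3 kcal/mol for the acetyl(methyl)amino member.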